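`C[C:8](=[CH:5][CH-:1][N+:7](c1ccc([N+](=O)[O-])cc1)=[CH2:3])[CH3:6]`

Single change: the group on N7. One member carries 4-nitrophenyl there, the other propyl, and nothing else differs between the two structures. The 4-nitrophenyl member as drawn: `C[C:8](=[CH:5][CH-:1][N+:7](c1ccc([N+](=O)[O-])cc1)=[CH2:3])[CH3:6]>>C[C:8](/[CH:5]=[CH:1]\[N:7](c1ccc([N+](=O)[O-])cc1)[CH3:3])=[CH2:6]`. The propyl member as drawn: `CCC[N+:7](=[CH2:3])[CH-:1][CH:5]=[C:8](C)[CH3:6]>>CCC[N:7]([CH3:3])/[CH:1]=[CH:5]\[C:8](C)=[CH2:6]`.

Reading the drawings: H6 starts on C6, a methyl carbon on C8, and ends on C3, the methylene end bonded to N7. H6-C3 forms and H6-C6 breaks. Along the chain between those two carbons, C6-C8 rises to a double bond, C5-C1 rises to a double bond, C8-C5 drops to a single bond and N7-C3 drops to a single bond.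

Where does the varied group sit? It is bonded to N7, and N7 is bonded to C3, the atom that takes up H6. The change is therefore next to a reacting atom. C6 lies at the other end of the chain, with C1, C5 and C8 between it and N7.

Open questions for these notes: what does the swap do to the barrier, what does it do at the transition state, and where does the step end?

Energies now. Unless something else is named, an energy here is an electronic energy at ωB97M-V/def2-TZVP on geometries from B3LYP-D3(BJ)/def2-SVP in the gas phase and a barrier is counted from the reactant at its lowest located minimum. In the calculation, going from the 4-nitrophenyl member to the propyl member raises the barrier in electronic energy above the reactant at its lowest located minimum at ωB97M-V/def2-TZVP//B3LYP-D3(BJ)/def2-SVP in the gas phase by 1.1 kcal/mol, from 5.6 kcal/mol to 6.7 kcal/mol.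

On to the transition states, with one definition for later use. By bond order is meant the Wiberg bond order in the IAO basis, at B3LYP-D3(BJ)/def2-SVP.

C3 is the carbon bonded to N7. The bond to ask about to begin with is H6-C3. How far has it come in each member? In the computed structures, the share of its change in bond order that H6-C3 has made at the transition state of the 4-nitrophenyl member, 27%, is smaller than that at the transition state of the propyl member, 34%. Turning to H6-C6, at the other end of the chain, the share of its change in bond order that H6-C6 has made at the transition state of the propyl member, 36%, is larger than that at the transition state of the 4-nitrophenyl member, 29%.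

Within each member, which of the two bonds has come further? H6-C6 and H6-C3 are about equally far along at the transition state of the 4-nitrophenyl member, and at the transition state of the propyl member, H6-C6 and H6-C3 are about equally far along. Looking at the pair as one figure, the mean share of their change in bond order that the two forming and breaking bonds have made at the transition state of the 4-nitrophenyl member, 28%, is smaller than that at the transition state of the propyl member, 35%.

How evenly do the bonds change? The synchronicity at the transition state of the 4-nitrophenyl member, 0.97, and that at the transition state of the propyl member, 0.98, are about the same. And where on the path does the saddle point stand? The transition state is early in both members.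

Then the end of the step: the products `[CH2:6]=[C:8](C)/[CH:5]=[CH:1]\[N:7]([CH3:3])c1ccc([N+](=O)[O-])cc1` and `[CH2:6]=[C:8](C)/[CH:5]=[CH:1]\[N:7]([CH3:3])CCC`, each with C3 now a methyl carbon on N7 and C6 a methylene end on C8. How do the two reaction energies compare? The reaction energy in electronic energy between the reactant and the product, each at its lowest located minimum at ωB97M-V/def2-TZVP//B3LYP-D3(BJ)/def2-SVP in the gas phase for the 4-nitrophenyl member, -33.2 kcal/mol, is lower than that for the propyl member, -26.3 kcal/mol.

One more pair of barriers to set beside the first, for later reference: the barrier in electronic energy above the reactant at its lowest located minimum at B3LYP-D3(BJ)/def2-SVP in the gas phase for the 4-nitrophenyl member, 3.6 kcal/mol, is lower than that for the propyl member, 5.3 kcal/mol.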